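Two new bonds have to be made in `C/[C:7](c1cccc(C(F)(F)F)c1)=[S+:3]\[O-:2].FC(F)(F)[C:8]#[CH:6]>>C[C@:7]1(c2cccc(C(F)(F)F)c2)[S:3][O:2][C:8](C(F)(F)F)=[CH:6]1`: C7-C6 and O2-C8. None of the drawn bonds is lost. C7-S3 drops to a single bond, and C6-C8 is drawn as a triple bond on the left and as a double bond on the right. S3-O2 is drawn as a single bond on both sides, while the formal charges on S3 and O2 are gone from the right-hand side. As drawn, from left to right, this step is a 1,3-dipolar cycloaddition of a sulfine (a thiocarbonyl oxide) to an alkyne.

On the left, C7 carries a methyl group and an aryl ring with a trifluoromethyl group in the meta position. C8 carries a trifluoromethyl group and C6 its hydrogen. C7 is joined to C6 and C8 to O2, so a ring closes, and the product has a five-membered ring of C7, S3, O2, C8 and C6. At the saddle point the reacting atoms form a ring of five atoms.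

The saddle point and the minima on both sides were optimised at B3LYP-D3(BJ)/def2-SVP, and every other level here is a single point on those structures. How high is the barrier at the geometry's own level? How far does that number differ from level to level? Does the reaction energy differ as well?

Unless something else is named, an energy here is an electronic energy at B3LYP-D3(BJ)/def2-SVP in the gas phase, and a barrier is counted from the separated molecules. The geometry's own level assigns the step a barrier in electronic energy above the separated molecules at B3LYP-D3(BJ)/def2-SVP in the gas phase that comes to 10.7 kcal/mol. The single point with the dispersion term switched off yields a barrier in electronic energy above the separated molecules at B3LYP/def2-SVP//B3LYP-D3(BJ)/def2-SVP in the gas phase that comes to 18.9 kcal/mol. With the dispersion term in place and another basis set, the calculation has a barrier in electronic energy above the separated molecules at B3LYP-D3(BJ)/6-31G(d)//B3LYP-D3(BJ)/def2-SVP in the gas phase that comes to 10.3 kcal/mol. The remaining single point, with another functional and another basis set, supplies a barrier in electronic energy above the separated molecules at ωB97X-D/def2-TZVP//B3LYP-D3(BJ)/def2-SVP in the gas phase that comes to 23.1 kcal/mol.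

Now the reaction energies. The geometry's own level assigns the overall step a -61.1 kcal/mol reaction energy in electronic energy between the separate, relaxed molecules of the two sides at B3LYP-D3(BJ)/def2-SVP in the gas phase. The single point with the dispersion term switched off yields a -53.7 kcal/mol reaction energy in electronic energy between the separate, relaxed molecules of the two sides at B3LYP/def2-SVP//B3LYP-D3(BJ)/def2-SVP in the gas phase. The next basis set brings a -59.5 kcal/mol reaction energy in electronic energy between the separate, relaxed molecules of the two sides at B3LYP-D3(BJ)/6-31G(d)//B3LYP-D3(BJ)/def2-SVP in the gas phase. The remaining single point supplies a -49.3 kcal/mol reaction energy in electronic energy between the separate, relaxed molecules of the two sides at ωB97X-D/def2-TZVP//B3LYP-D3(BJ)/def2-SVP in the gas phase.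

What remains is the size of each shift in the barrier. Taking the levels in the same order, at B3LYP-D3(BJ)/def2-SVP, in electronic energy, the D3(BJ) dispersion term lowers the barrier, counted from the separated molecules, by 8.2 kcal/mol. For the change of basis set, set against B3LYP-D3(BJ)/def2-SVP, B3LYP-D3(BJ)/6-31G(d)//B3LYP-D3(BJ)/def2-SVP moves the barrier, counted from the separated molecules, by 0.3 kcal/mol, which counts as about the same, both in electronic energy in the gas phase. For the last of the levels, set against B3LYP-D3(BJ)/def2-SVP, ωB97X-D/def2-TZVP//B3LYP-D3(BJ)/def2-SVP raises the barrier, counted from the separated molecules, by 12.4 kcal/mol, both in electronic energy in the gas phase.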